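I start at the reactant end of the path, with every bond as drawn. The reaction is `CS[C:2](=[S:9])[O:4][c:7]1ccc(-c2cccc(F)c2)cc1>>CS[C:2]([S:9][c:7]1ccc(-c2cccc(F)c2)cc1)=[O:4]`. I read the left side first. C2 carries three atoms: a sulfur bearing a methyl group, S9 by a double bond, and O4 by a single bond. O4 links C2 to C7. C7 is a carbon of a benzene ring. That ring bears a second benzene ring at the position opposite C7, and the second ring carries a fluorine.

Now the right side. C2 still carries the same three atoms. O4 is now the doubly bound one. S9 is singly bound to C2 and also joined to C7. On this side C7 has no bond to O4. So I can name the changes. C7-S9 forms. C7-O4 breaks. O4-C2 rises to a double bond. C2-S9 drops to a single bond. The two sulfurs are different atoms, and I keep them apart. S9 is the one that gains C7. The other sulfur carries the methyl group on both sides, and I drop it from here on. Both rings keep their own bonds. The aryl group of this step is the two-ring unit on C7. S9 and O4 stay on C2 on both sides of the arrow. Only C7 changes partner.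

As drawn, from left to right, this step is a 1,3 shift of an aryl group from oxygen to sulfur in O-aryl thiono compounds.

I fix my terms now. Unless the sentence names something else, read every energy as electronic energy at B3LYP-D3(BJ)/def2-SVP in the gas phase and every barrier as measured from the minimum at the reactant end of the path. By bond order is meant the Wiberg bond order in the IAO basis, by charge the IAO charge.

The path runs in one stage. Where does the transition state lie? The transition state is reached at 48% of the stretch of the path in which the bonds change. And how far have the bond changes come there? Judged by how far the bond changes have come at the transition state, 53% on average (under 40% early, over 60% late), the transition state is central; the per cent of the stretch says where it lies on the way, which is another measure.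

Now I look at C7 and its two partners, S9 and O4. At 49% of the stretch of the path in which the bonds change, the electronic energy at B3LYP-D3(BJ)/def2-SVP in the gas phase is 40.0 kcal/mol above the minimum at the reactant end of the path, with C7-S9 at 2.30 Å (bond order 0.55), C7-O4 at 1.88 Å (0.40).

How high is the barrier? The climb comes out as a 40.0 kcal/mol barrier in electronic energy above the minimum at the reactant end of the path at B3LYP-D3(BJ)/def2-SVP in the gas phase. Beside it stands a 41.5 kcal/mol barrier in electronic energy above the minimum at the reactant end of the path at ωB97M-V/def2-TZVP//B3LYP-D3(BJ)/def2-SVP in the gas phase.

Next I look at the same three atoms again: C7, S9 and O4. At 95% of the stretch of the path in which the bonds change, the electronic energy at B3LYP-D3(BJ)/def2-SVP in the gas phase is 13.9 kcal/mol above the minimum at the reactant end of the path, with C7-S9 at 1.99 Å (bond order 0.93), C7-O4 at 2.26 Å (0.04). The point at 95% of that stretch is not the path's end: its energy stands 27.3 kcal/mol above the minimum at the product end of the path. The step has a reaction energy of -13.4 kcal/mol in electronic energy between the minima at the two ends of the path at B3LYP-D3(BJ)/def2-SVP in the gas phase.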